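I start with what the forecaster could see. It had the two structures, the list of bonds that change, the level, the medium and the shape that was asked about. It had no energy, no length, no bond order from any calculation. I want to walk the same road and then check each stop.

The reactant is `CC(C)(C)/[CH:7]=[CH:5]/[O:2][CH2:8]/[CH:1]=[CH:3]/C`. I read it atom by atom. O2 is bonded to C5 on one side and to C8 on the other side. C5 is double-bonded to C7, and C7 carries the tert-butyl group. C8 is a methylene carbon joined to C1. C1 is double-bonded to C3, and C3 carries a methyl group. The product is `CC(C)(C)[C@@H:7]([C@@H:3](C)[CH:1]=[CH2:8])[CH:5]=[O:2]`. There C7 and C3 are joined, C5 and O2 make an aldehyde, and C1 and C8 make a terminal vinyl group.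

Now the bond changes. C7-C3 forms. O2-C8 breaks. C5-O2 rises to a double bond. C8-C1 rises to a double bond. C7-C5 drops to a single bond. C1-C3 drops to a single bond. The reacting atoms form a ring of six atoms at the transition state, and its shape is a boat.

Next, the forecaster's road to a barrier. The forecaster pictured a pericyclic shift through that six-membered arrangement. It reasoned that the boat should cost extra energy against a chair. It thought that the tert-butyl group on C7 and the methyl group on C3 would enlarge that penalty, so the barrier should come out above that of a parent chair case.

Then its geometry. The forecaster reasoned that a transition state of this kind should be dissociative in character. It expected the breaking bond to be stretched beyond its normal length while the forming bond would still be long. The forecaster thought that the boat form and the tert-butyl group on C7 should both lengthen the forming bond further. It expected the breaking bond to be stretched but not cleaved.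

Then the look of the saddle point. The forecaster judged that breaking and forming would each be partly done, and it concluded that neither would dominate. Its guess was a central transition state.

Now I check, stop by stop. Geometry comes before energy. I take the new carbon-carbon bond. The optimised saddle point has C7-C3 measuring 2.48 Å at the transition state, against C7-C3 measuring 1.56 Å at the product end of the path. On this distance, the blind forecast of 2.35 Å for C7-C3 at the transition state was 0.13 Å too short, which counts as a hit.

I move to the carbon-oxygen bond. The path starts with O2-C8 measuring 1.42 Å at the reactant end of the path, and the saddle point shows O2-C8 measuring 2.10 Å at the transition state. The forecast of 1.95 Å for O2-C8 was 0.15 Å too short, which counts as a hit.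

Lengths are one measure. Bond orders are another, and I need to fix what they mean: the bond orders are of Wiberg's kind, in the IAO basis and the charges are IAO charges, at B3LYP-D3(BJ)/def2-SVP. At the saddle point I find C7-C3 with a bond order of 0.31 at the transition state and O2-C8 with a bond order of 0.29. How far has each bond come? C7-C3 stands at 32% of its change in bond order. O2-C8 stands at 69% of its change in bond order. By this measure breaking runs ahead of forming, whereas the forecaster had guessed that neither would dominate. Over the pair, the two forming and breaking bonds have made 51% of their change in bond order on average. Where the saddle point sits on the path: the blind forecast that the transition state would be central holds: this is a central transition state.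

I glance at the four bonds that only change their order. The calculation gives C5-O2 with a bond order of 1.49 at the transition state and C8-C1 with a bond order of 1.51. The other pair shows C7-C5 with a bond order of 1.43 and C1-C3 with a bond order of 1.44.

The energy is what remains. I fix the convention: the level is PBE0-D3(BJ)/def2-SVP//B3LYP-D3(BJ)/def2-SVP in the gas phase and the energies are given in electronic energy, unless something else is named; a barrier is counted from the reactant at its lowest located minimum. For the whole step I get a -10.5 kcal/mol reaction energy in electronic energy between the separate, relaxed molecules of the two sides at PBE0-D3(BJ)/def2-SVP//B3LYP-D3(BJ)/def2-SVP in the gas phase. The climb to the boat comes out as a barrier of 37.5 kcal/mol in electronic energy above the reactant at its lowest located minimum at PBE0-D3(BJ)/def2-SVP//B3LYP-D3(BJ)/def2-SVP in the gas phase. Against that number, the blind forecast of 33.0 kcal/mol for the barrier in electronic energy above the reactant at its lowest located minimum at PBE0-D3(BJ)/def2-SVP//B3LYP-D3(BJ)/def2-SVP in the gas phase was 4.5 kcal/mol too low.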